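Start with what the drawing says, and trust nothing beyond it. The reaction as drawn is `C[C:2](C)=[S+:5][O-:6].CCOC[C:3]#[CH:9]>>CCOC[C:3]1=[CH:9][O:6][S:5][C:2]1(C)C`. On the left, C2 carries two methyl groups and is drawn doubly bonded to S5. S5 bears a formal positive charge, and O6, attached to S5, bears a formal negative one. Also on the left, C3 and C9 are the two alkyne carbons: C3 carries the ethoxymethyl group, and C9 carries one hydrogen. No bond inside the ethoxymethyl group differs between the two sides of the drawing.

As drawn, from left to right, this step is a 1,3-dipolar cycloaddition of a sulfine (a thiocarbonyl oxide) to an alkyne.

What does the drawing demand? Two new bonds: C2-C3 forms, joining the carbon with the methyl groups to the carbon with the ethoxymethyl group, and O6-C9 forms, joining the oxygen to the carbon with the hydrogen. C2-S5 drops to a single bond. C3-C9 is drawn triple on the left and double on the right. The product as drawn holds a ring of five atoms. Read round that ring, its atoms are C3, C9, O6, S5 and C2. C9 keeps its hydrogen, C2 keeps both methyl groups, and the formal charges of the left side are gone.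

A drawing carries no distances and no energies, and those claims need terms that are pinned down. Unless something else is named, an energy here is an electronic energy at B3LYP-D3(BJ)/def2-SVP in the gas phase and a barrier is counted from the complex of the two partners. The bond orders are of Wiberg's kind, in the IAO basis.

Now the two gaps themselves: how wide are C2-C3 and O6-C9? Once 1% of the stretch of the path in which the bonds change lies behind, the electronic energy at B3LYP-D3(BJ)/def2-SVP in the gas phase has come to 12.0 kcal/mol above the complex of the two partners; C2-C3 measures 2.70 Å (bond order 0.05), O6-C9 measures 2.44 Å (0.08).

A sceptic wants the summit located next. Where does the transition state lie? The transition state is reached at 37% of the stretch of the path in which the bonds change. How far have the bond changes come there? Judged by how far the bond changes have come at the transition state, 31% on average (under 40% early, over 60% late), the transition state is early; the per cent of the stretch says where it lies on the way, which is another measure. And what does the summit cost? The calculation gives a 21.4 kcal/mol barrier above the complex of the two partners, in electronic energy at B3LYP-D3(BJ)/def2-SVP in the gas phase, and beside it stands a 28.7 kcal/mol barrier above the complex of the two partners, in electronic energy at ωB97M-V/def2-TZVP//B3LYP-D3(BJ)/def2-SVP in the gas phase. The path has a single stage.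

One place on the path is thin evidence. What do C2-C3 and O6-C9 show on the other side of the summit? Once 49% of the stretch of the path in which the bonds change lies behind, the electronic energy at B3LYP-D3(BJ)/def2-SVP in the gas phase has come to 18.8 kcal/mol above the complex of the two partners; C2-C3 measures 2.18 Å (bond order 0.47), O6-C9 measures 1.92 Å (0.52). The point at 49% of that stretch is not the path's end: its energy stands 70.6 kcal/mol above the minimum at the product end of the path. In the calculation the step comes to a -51.8 kcal/mol reaction energy between the minima at the two ends of the path, in electronic energy at B3LYP-D3(BJ)/def2-SVP in the gas phase. Oxidised sulfur needs a larger basis than def2-SVP. On the same geometries the more reliable ωB97M-V/def2-TZVP gives this step a reaction energy of -42.6 kcal/mol.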